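The groups can be read straight off `C[C@@H:5]1[C:1](=O)[CH:7]=[C:6]1c1ncco1>>C/[CH:5]=[C:6](/c1ncco1)[CH:7]=[C:1]=O`: C5 carries a methyl group and one hydrogen and is a stereocentre as drawn; C1 is the carbonyl carbon, with its oxygen on a double bond; C7 carries one hydrogen; C6 carries an oxazole ring, attached through the carbon that lies between the nitrogen and the oxygen of that ring. The starting material is a ketone in a four-membered ring, and that ring holds one carbon-carbon double bond. C1 and C6 are the two ring neighbours of C5, and C7 stands between C1 and C6, joined to C6 by the ring double bond. The ring opens at one bond: C1-C5 breaks, the link between the carbonyl carbon and the carbon with the methyl group. In the same step C6-C5 rises to a double bond, C7-C6 drops to a single bond and C1-C7 rises to a double bond. The product is an open-chain ketene: C1 now bears its oxygen and C7 on two double bonds, and C5 has lost its stereocentre to the new double bond with C6.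

A card (a summary in numbers, counted over reactions of one class) of this reaction's class rests on 40 reactions that we have computed ourselves; each is, as drawn, an electrocyclic ring opening of a cyclobutenone to a vinylketene; they all start from a 4-methylcyclobutenone with a group at position 3; where a reaction has more than one path, the card counts the one that forms the new stereogenic double bond in the (E) form. At ωB97M-V/def2-TZVP//B3LYP-D3(BJ)/def2-SVP in the gas phase, all energies are electronic; a barrier counts from the minimum at the reactant end of the path. From 28.8 kcal/mol to 32.1 kcal/mol run the middle eight tenths of the card's barriers; the median of all is 31.4 kcal/mol. The card's test on itself: each member is left out in turn and given the median of the others; the mean absolute error is 1.0 kcal/mol, and 78% of the estimates lie within two kcal/mol. Estimated from the other members alone, this reaction's barrier is 31.4 kcal/mol. Computed for this reaction itself, the barrier is 32.3 kcal/mol. Against the card's middle eight tenths this barrier lies over the span's upper end. The estimate is 0.9 kcal/mol too low; this miss is about as large as the card's mean error, 1.0 kcal/mol. At the saddle point, C1-C5 measures 2.09 Å to 2.14 Å in eight of ten of the card's reactions, 2.11 Å by the card's estimate and 2.12 Å in the calculation.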